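Which groups sit at the reacting atoms? The step as drawn is `C1C[C:2]([CH:8]=[CH2:1])=[CH:3]C1.C[C:9]#[C:7]C#N>>C[C:9]1=[C:7](C#N)[CH2:1][CH:8]=[C:2]2CCC[C@H:3]21`. In the alkyne, C7 carries the cyano group and C9 a methyl group. In the other partner, C1 is a methylene end joined to C8, and C8 is joined to C2. C2 and C3 both belong to a five-membered ring.

Which bonds change? C1-C7 forms and C3-C9 forms, and these two new bonds close a ring of six atoms. C8-C2 rises to a double bond, C7-C9 drops from a triple to a double bond, C1-C8 drops to a single bond and C2-C3 drops to a single bond. The step drawn here, read from left to right, is a Diels-Alder reaction with an alkyne as the dienophile.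

What would one expect from these structures alone? The forecaster reasoned that two pi bonds would be spent and two stronger single bonds gained. It expected a strong release of energy on that account. The loss of the diene conjugation should take some of that back. The forecaster argued that the cyano group would lower the empty orbital of the alkyne, and that the alkyl groups on C2 and C3 would raise the filled orbital of the diene. The forecaster judged C7 bonding to C1 to be the matched orientation, so no penalty should apply; that premise is probably mistaken, since an alkyl group at the end of a diene, here on C3, usually sets the orientation and would favour C9 bonding to C1.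

How high is the climb? Throughout, the level is ωB97M-V/def2-TZVP//B3LYP-D3(BJ)/def2-SVP in the gas phase, the energies are given in electronic energy and a barrier is counted from the separated molecules, unless something else is named. The calculation finds a barrier of 21.8 kcal/mol at ωB97M-V/def2-TZVP//B3LYP-D3(BJ)/def2-SVP in the gas phase, in electronic energy, above the separated molecules. The blind forecast of 21.0 kcal/mol for the barrier in electronic energy above the separated molecules at ωB97M-V/def2-TZVP//B3LYP-D3(BJ)/def2-SVP in the gas phase came out 0.8 kcal/mol too low, which counts as a hit.

What does the kind of energy do to that figure? Adding the vibrational ground state brings a barrier of 23.2 kcal/mol at ωB97M-V/def2-TZVP//B3LYP-D3(BJ)/def2-SVP in the gas phase, in electronic energy with zero-point energy, above the separated molecules. Next comes a barrier of 22.4 kcal/mol at ωB97M-V/def2-TZVP//B3LYP-D3(BJ)/def2-SVP in the gas phase, in enthalpy, above the separated molecules. The free energy gives a barrier of 35.5 kcal/mol at ωB97M-V/def2-TZVP//B3LYP-D3(BJ)/def2-SVP in the gas phase, in free energy (harmonic, 1 atm), above the separated molecules. A standard state says at which concentration or pressure each species is counted in a free energy; for dissolved molecules that is a fixed molar concentration. The treatment after Grimme yields a barrier of 33.9 kcal/mol at ωB97M-V/def2-TZVP//B3LYP-D3(BJ)/def2-SVP in the gas phase, in free energy (low modes after Grimme, 1 M), above the separated molecules.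

What does the level do, on the same geometries? Side by side, the barrier in electronic energy above the separated molecules in the gas phase, always with the saddle point and the minima on both sides as optimised at B3LYP-D3(BJ)/def2-SVP, comes to 16.6 kcal/mol at B3LYP-D3(BJ)/def2-SVP, 19.0 kcal/mol at B3LYP-D3(BJ)/def2-TZVP, 21.4 kcal/mol at ωB97X-D/6-311+G(d,p), 22.8 kcal/mol at ωB97X-D/def2-TZVP and 21.8 kcal/mol at ωB97M-V/def2-TZVP.

And a continuum around the molecules? For acetonitrile, at B3LYP-D3(BJ)/def2-SVP, in electronic energy, the SMD (solvation model based on density) continuum model of acetonitrile in place of the gas phase moves the barrier, counted from the separated molecules, by 0.2 kcal/mol: the two values count as about the same. For toluene, at B3LYP-D3(BJ)/def2-SVP, in electronic energy, the SMD (solvation model based on density) continuum model of toluene in place of the gas phase moves the barrier, counted from the separated molecules, by 0.8 kcal/mol: the two values count as about the same.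

Where does the step lead? The path ends with a -61.0 kcal/mol reaction energy at ωB97M-V/def2-TZVP//B3LYP-D3(BJ)/def2-SVP in the gas phase, in electronic energy, between the minima at the two ends of the path. The free molecules show a -61.8 kcal/mol reaction energy at ωB97M-V/def2-TZVP//B3LYP-D3(BJ)/def2-SVP in the gas phase, in electronic energy, between the separate, relaxed molecules of the two sides. The blind forecast of -50.0 kcal/mol for the reaction energy in electronic energy between the separate, relaxed molecules of the two sides at ωB97M-V/def2-TZVP//B3LYP-D3(BJ)/def2-SVP in the gas phase came out 11.8 kcal/mol too high.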